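`C=C/[CH:8]=[N+:6](/C)[O-:7].FC(F)C[C:5]#[CH:1]>>C=C[C@H:8]1[N:6](C)[O:7][CH:1]=[C:5]1CC(F)F`

`C/[N+:6]([O-:7])=[CH:8]/C1CC1.FC(F)C[C:5]#[CH:1]>>C[N:6]1[O:7][CH:1]=[C:5](CC(F)F)[C@H:8]1C1CC1`

As drawn, from left to right, either reaction is a 1,3-dipolar cycloaddition of a nitrone to an alkyne.

One group separates the two reactions: the substituent on C8 of the nitrone is a vinyl group in the vinyl member and a cyclopropyl group in the cyclopropyl member. C8 is a reacting atom, so this group sits directly on an atom that gains a bond. Everything else is common to both. In each nitrone, C8 carries one hydrogen and is double-bonded to N6; N6 carries a methyl group and a formal positive charge; and O7, bonded to N6, carries the formal negative charge. The partner is a terminal alkyne: C1 bears a hydrogen and is triple-bonded to C5, and C5 carries a difluoroethyl group, a methylene attached to a carbon with two fluorines. Two bonds form, C8-C5 and O7-C1, and no pair of atoms loses its bond. C8-N6 drops to a single bond, and C5-C1 drops to a double bond. Each product is a neutral five-membered ring of N6, O7, C1, C5 and C8, with its double bond between C1 and C5. In it, C8 is a stereocentre bearing hydrogen and the vinyl or cyclopropyl group, both intact as drawn.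

Electronic energy and the gas phase hold for every barrier here; for either member a barrier is the height above the separated molecules; two barriers that lie 1.0 kcal/mol or less apart count as too close to call; each structure is the one optimised at B3LYP-D3(BJ)/def2-SVP, whatever the level of its energy. At B3LYP-D3(BJ)/def2-SVP the calculation gives 8.8 kcal/mol for the vinyl member and 7.7 kcal/mol for the cyclopropyl member, a gap of 1.1 kcal/mol with the cyclopropyl member as the lower. At ωB97M-V/def2-TZVP, the vinyl member has a barrier of 13.4 kcal/mol and the cyclopropyl member one of 13.1 kcal/mol, a gap of 0.3 kcal/mol: too close to call. The vinyl member's barrier moves by +4.6 kcal/mol from B3LYP-D3(BJ)/def2-SVP to ωB97M-V/def2-TZVP, the cyclopropyl member's by +5.4 kcal/mol; the gap between the two, counted as the cyclopropyl member's barrier less the vinyl member's, changes from -1.1 kcal/mol to -0.3 kcal/mol, by 0.8 kcal/mol. Taking the counted pairs of the class together, 258 pairs of 264 reactions, a single barrier moves by a median of 4.9 kcal/mol, the gap of a pair by a median of 0.5 kcal/mol, signs left aside; eight of ten gaps keep within 1.0 kcal/mol; of the 180 pairs whose gap is called at B3LYP-D3(BJ)/def2-SVP, the order is kept at ωB97M-V/def2-TZVP by 148, turned round by 1 and too close to call for 31; the count holds this pair too. For a further pair of this class, the gap at ωB97M-V/def2-TZVP is estimated as the gap at B3LYP-D3(BJ)/def2-SVP, plus or minus 1.0 kcal/mol in eight cases of ten; a single barrier is another matter: its median move, 4.9 kcal/mol, is at least twice the gap's, 0.5 kcal/mol; these numbers are on the change of level alone, not on how true either level is. Here the gap moves by 0.8 kcal/mol and so lies within the 1.0 kcal/mol that eight of ten keep; the pair's order, called at B3LYP-D3(BJ)/def2-SVP, comes too close to call at ωB97M-V/def2-TZVP.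

How often such an estimate holds was counted on some computed cases of the class; for further cases it may hold less often.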